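`C/[C-:3]=[NH+:4]/[NH:6][NH2:8]`

Look at the ring of atoms in which the bonds change: at the saddle point the reacting atoms C3, N4, N6, N8 and H8 form a ring of five. You can trace it in the reactant yourself, written with labels as `C/[C-:3]=[NH+:4]/[NH:6][NH2:8]`. C3 carries a methyl group and a formal negative charge, and it is doubly bonded to N4, which carries the formal positive charge. N4 is joined to N6, N6 to N8, and N8 holds H8.

What has to happen to reach the products? Read the whole step, `C/[C-:3]=[NH+:4]/[NH:6][NH2:8]>>[H]/[N:4]=[CH:3]\C.[H]/[N:8]=[N:6]\[H]`. H8 leaves one end of the chain and lands on the other end. In labels, N8-H8 breaks and C3-H8 forms. In the same step N4-N6 breaks, so the chain falls into two molecules. One is the imine `[H]/[N:4]=[CH:3]\C`, which keeps C3, N4 and the methyl group. The other is `[H]/[N:8]=[N:6]\[H]`, made of N6 and N8. Compare the drawings of that second fragment on both sides of the arrow. The link N8-N6 rises to a double bond.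

Now for the energies. Where do the geometries come from? The saddle point and the minima on both sides of it were optimised at B3LYP-D3(BJ)/def2-SVP, and every other level named below is a single point on those geometries. You also need a convention for what follows: barriers are counted from the minimum at the reactant end of the path; unless something else is named they are given in electronic energy, in the gas phase, at B3LYP-D3(BJ)/def2-SVP.

Here are the questions to keep open. How high is the barrier at the level of the geometries? What do the other three levels make of the same saddle point? How much does the step release at each of them? How many kilocalories per mole lie between one answer and the next?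

Barriers come ahead of everything else. The calculation gives the following answer: on the geometries optimised at B3LYP-D3(BJ)/def2-SVP, the saddle point's and those of the minima on both sides, the barrier in electronic energy above the minimum at the reactant end of the path in the gas phase comes to 16.5 kcal/mol at B3LYP-D3(BJ)/def2-SVP, 16.7 kcal/mol at B3LYP/def2-SVP, 23.5 kcal/mol at M06-2X/def2-TZVP and 23.2 kcal/mol at ωB97M-V/def2-TZVP.

And the reaction energies? For the level of the geometries the calculation gives a reaction energy in electronic energy between the minima at the two ends of the path at B3LYP-D3(BJ)/def2-SVP in the gas phase that comes to -29.2 kcal/mol. Leaving out the dispersion term, it gives a reaction energy in electronic energy between the minima at the two ends of the path at B3LYP/def2-SVP//B3LYP-D3(BJ)/def2-SVP in the gas phase that comes to -29.8 kcal/mol. The third level in our order yields a reaction energy in electronic energy between the minima at the two ends of the path at M06-2X/def2-TZVP//B3LYP-D3(BJ)/def2-SVP in the gas phase that comes to -29.1 kcal/mol. The fourth yields a reaction energy in electronic energy between the minima at the two ends of the path at ωB97M-V/def2-TZVP//B3LYP-D3(BJ)/def2-SVP in the gas phase that comes to -30.0 kcal/mol.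

Now you can set each barrier against the one at the geometries' own level, in the same order of levels. According to the calculation, in electronic energy in the gas phase, the change from B3LYP-D3(BJ)/def2-SVP to B3LYP/def2-SVP//B3LYP-D3(BJ)/def2-SVP moves the barrier, counted from the minimum at the reactant end of the path, by 0.3 kcal/mol, which counts as about the same. What about the third level? There, in electronic energy in the gas phase, the change from B3LYP-D3(BJ)/def2-SVP to M06-2X/def2-TZVP//B3LYP-D3(BJ)/def2-SVP raises the barrier, counted from the minimum at the reactant end of the path, by 7.0 kcal/mol. And for the fourth level, in electronic energy in the gas phase, the change from B3LYP-D3(BJ)/def2-SVP to ωB97M-V/def2-TZVP//B3LYP-D3(BJ)/def2-SVP raises the barrier, counted from the minimum at the reactant end of the path, by 6.7 kcal/mol.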